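`C=C[C:2]#[N+:3][O-:5].O=C/[CH:1]=[CH:9]/C(F)(F)F>>C=C[C:2]1=[N:3][O:5][C@H:9](C(F)(F)F)[C@H:1]1C=O`

`C=C[C:2]#[N+:3][O-:5].O=C/[CH:1]=[CH:9]/Cl>>C=C[C:2]1=[N:3][O:5][C@H:9](Cl)[C@H:1]1C=O`

Read from left to right, both reactions drawn here are of one class: each is a 1,3-dipolar cycloaddition of a nitrile oxide to an alkene.

In both the trifluoromethyl member and the chloro member, the same nitrile oxide reacts. Its carbon C2 carries a vinyl group and is triple-bonded to N3, which bears a formal positive charge and is bonded to O5, which bears a formal negative charge. The partner in both reactions is an aldehyde: its formyl group sits on C1, and C1 is double-bonded to C9. Two bonds form, C2-C1 and O5-C9, and no bond is drawn as breaking. C1-C9 drops to a single bond, and C2-N3 is drawn as a double bond in the products. The one group that differs stands on C9: the trifluoromethyl member has a trifluoromethyl group there, and the chloro member has a chlorine atom. This group sits directly on an atom that takes on a new bond, and C1 is its neighbouring ring carbon in the products. Each product is a neutral isoxazoline, a ring of five atoms made up of C2, N3, O5, C9 and C1. The vinyl group remains on C2 and the formyl group on C1.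

A gap is called only where it is larger than 1.0 kcal/mol; the zero of both barriers is the separated molecules; each structure is the one optimised at B3LYP-D3(BJ)/def2-SVP, whatever the level of its energy; the kind of energy and the medium stay the same throughout: electronic energy, in the gas phase.

At B3LYP-D3(BJ)/def2-SVP, the trifluoromethyl member has a barrier of 4.8 kcal/mol and the chloro member one of 8.0 kcal/mol: the trifluoromethyl member has the lower one, by 3.2 kcal/mol.

For the trifluoromethyl member the barrier at ωB97M-V/def2-TZVP is 9.0 kcal/mol, for the chloro member it is 11.9 kcal/mol, a gap of 2.9 kcal/mol with the trifluoromethyl member as the lower.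

Between B3LYP-D3(BJ)/def2-SVP and ωB97M-V/def2-TZVP the two barriers move by +4.2 kcal/mol (the trifluoromethyl member) and +3.9 kcal/mol (the chloro member): the gap (the chloro member's barrier less the trifluoromethyl member's) goes from +3.2 kcal/mol to +2.9 kcal/mol and so moves by 0.3 kcal/mol.

For the 781 pairs counted in this class, which 884 reactions make up, by size, the median move is 4.8 kcal/mol for a barrier and 0.3 kcal/mol for a gap, and eight gaps of ten move by 0.6 kcal/mol or less; 445 of the pairs have a gap that is called at B3LYP-D3(BJ)/def2-SVP: at ωB97M-V/def2-TZVP the order is kept in 409 of these, turned round in none and too close to call in 36; this pair is one of those counted.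

With a further pair of the class in view, the gap at ωB97M-V/def2-TZVP is estimated as the gap at B3LYP-D3(BJ)/def2-SVP, plus or minus 0.6 kcal/mol in eight cases of ten; a single barrier is another matter: its median move, 4.8 kcal/mol, is at least twice the gap's, 0.3 kcal/mol; what is counted is how the change of level carries through a pair, not the error of either level.

Worked on this pair: a move of 0.3 kcal/mol, within the 0.6 kcal/mol that eight of ten keep; the trifluoromethyl member has the lower barrier at B3LYP-D3(BJ)/def2-SVP and at ωB97M-V/def2-TZVP alike: the order holds.

How often such an estimate holds was counted on some computed cases of the class; for further cases it may hold less often.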